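What do the drawn structures say before any energy is asked for? In `C=[C:4]=[N:5][CH2:2]C` the nitrogen N5 sits between two carbons of different kinds. On one side is C4, which also carries a double bond to a terminal methylene end. On the other side is C2, a saturated carbon that bears a methyl group and the hydrogen H2. In `N[C:7]#[CH:1]` an amino group stands on C7, and C7 is joined by a triple bond to C1, which carries one hydrogen of its own.

What has to change to reach `C=[C:4]([C:7](N)=[CH2:1])/[N:5]=[CH:2]\C`? C4-C7 forms and C1-H2 forms, while C2-H2 breaks. C2-N5 rises to a double bond, C4-N5 drops to a single bond, and the triple bond C7-C1 is drawn as a double bond in the product. The whole step is `C=[C:4]=[N:5][CH2:2]C.N[C:7]#[CH:1]>>C=[C:4]([C:7](N)=[CH2:1])/[N:5]=[CH:2]\C`. At the saddle point the reacting atoms form a ring of six atoms: C1, H2, C2, N5, C4 and C7.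

What must be fixed before a barrier means anything? The convention comes next: unless something else is named, an energy here is an electronic energy at B3LYP-D3(BJ)/def2-SVP in the gas phase, and a barrier is counted from the separated molecules. The saddle point and the minima on both sides were optimised at B3LYP-D3(BJ)/def2-SVP, and each of the other levels is a single point on those structures.

How high is the barrier at the level of the optimisation? For this hydrogen transfer with carbon-carbon bond formation the calculation finds a barrier of 23.2 kcal/mol in electronic energy above the separated molecules at B3LYP-D3(BJ)/def2-SVP in the gas phase. What number comes out once the dispersion term is left away? That single point yields a barrier of 29.9 kcal/mol in electronic energy above the separated molecules at B3LYP/def2-SVP//B3LYP-D3(BJ)/def2-SVP in the gas phase. Stated as a difference, at B3LYP-D3(BJ)/def2-SVP, in electronic energy, the D3(BJ) dispersion term lowers the barrier, counted from the separated molecules, by 6.7 kcal/mol.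

What do the two remaining levels give for the same step? One of them has a barrier of 31.5 kcal/mol in electronic energy above the separated molecules at M06-2X/def2-TZVP//B3LYP-D3(BJ)/def2-SVP in the gas phase. The other has a barrier of 31.5 kcal/mol in electronic energy above the separated molecules at ωB97M-V/def2-TZVP//B3LYP-D3(BJ)/def2-SVP in the gas phase.

How do these two stand against the level of the geometry? Taken in the same order, going from B3LYP-D3(BJ)/def2-SVP to M06-2X/def2-TZVP//B3LYP-D3(BJ)/def2-SVP, in electronic energy in the gas phase, raises the barrier, counted from the separated molecules, by 8.3 kcal/mol. For the other of the two, going from B3LYP-D3(BJ)/def2-SVP to ωB97M-V/def2-TZVP//B3LYP-D3(BJ)/def2-SVP, in electronic energy in the gas phase, raises the barrier, counted from the separated molecules, by 8.3 kcal/mol.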